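Question: how high is the barrier of the step `COc1cccc([C@:7]2(C)[CH2:2][C:8](=O)[O:5]2)c1>>COc1cccc([C:7](C)=[CH2:2])c1.O=[C:8]=[O:5]`, and what is to be allowed for on a next step of its class?

As drawn, C7 carries a methyl group and an aryl ring, a benzene ring with a methoxy group meta to the point of attachment, and it is bonded to two further atoms, C2 and O5. The step drawn here, read from left to right, is a loss of carbon dioxide from a beta-lactone ([2+2] cycloreversion to an alkene).

The reactant `COc1cccc([C@:7]2(C)[CH2:2][C:8](=O)[O:5]2)c1` holds a four-membered ring of C7, C2, C8 and O5. C2 is a methylene group between C7 and C8. C8 is the carbonyl carbon of the lactone: it bears an exocyclic oxygen through a double bond and is singly bonded to O5, the ring oxygen, which links it to C7. C7 has four different substituents and is drawn as a stereocentre. No bond within the aryl ring, the methoxy group or the methyl group changes. Two bonds of the ring break: C2-C8, between the methylene carbon and the carbonyl carbon, and C7-O5, between the tertiary carbon and the ring oxygen. The two remaining ring bonds stay in place, and each gains order: C2-C7 rises to a double bond, and O5-C8 rises to a double bond. The ring thus splits into two molecules. One is the alkene `[CH2:2]=[C:7](C)c1cccc(OC)c1`, in which C7 bears the methyl group and the aryl ring and C2 is a terminal methylene group. The other is carbon dioxide `O=[C:8]=[O:5]`, in which C8 is double-bonded to O5 and to the former exocyclic oxygen.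

The geometries come from B3LYP-D3(BJ)/def2-SVP; the barriers, electronic energies in the gas phase, count from the reactant at its lowest located minimum. The barrier of this step: 30.1 kcal/mol at B3LYP-D3(BJ)/def2-SVP; 36.6 kcal/mol at ωB97M-V/def2-TZVP; the move, +6.5 kcal/mol. Among the 166 steps of its class computed alike the median move is +6.4 kcal/mol; between +4.3 kcal/mol and +8.0 kcal/mol lie eight of ten: this step lies inside that span. What to allow for on a next step of this class computed alike: 2.1 kcal/mol around the barrier at B3LYP-D3(BJ)/def2-SVP with the class's median added, as in eight of ten or more of these steps. Tried on this step: 36.5 kcal/mol expected, 36.6 kcal/mol found at ωB97M-V/def2-TZVP: off by 0.1 kcal/mol, inside the allowance.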